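`CNC(=O)/[CH:7]=[CH:1]\[O:5][CH2:8]/[CH:4]=[CH:3]/C`

Two bonds carry this step: C7-C3 forms and O5-C8 breaks. The starting material is `CNC(=O)/[CH:7]=[CH:1]\[O:5][CH2:8]/[CH:4]=[CH:3]/C`, an enol ether whose oxygen O5 links the vinyl carbon C1 to the allylic methylene C8. C7, next to C1, bears the methylamide carbonyl group, and C3, at the other end of the butenyl chain, bears a methyl group. The remaining four bonds shuffle along. C1-O5 rises to a double bond, giving the aldehyde. C8-C4 rises to a double bond, giving the terminal vinyl group. C7-C1 drops to a single bond. C4-C3 drops to a single bond. The product is `CNC(=O)[C@@H:7]([C@@H:3](C)[CH:4]=[CH2:8])[CH:1]=[O:5]`, with two new stereocentres at C7 and C3 side by side.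

At the saddle point the reacting atoms C7, C1, O5, C8, C4 and C3 form a ring of six atoms in a chair shape. That saddle point and the minima on both sides of it were optimised at B3LYP-D3(BJ)/def2-SVP in the gas phase; each of the other levels is a single point on those structures.

For someone planning a synthesis, the number of interest is the height of the barrier. A paper quotes such a number at one level only. How does the number differ when the energy of these same structures is evaluated at another level? And which way does each change of level go?

A word on conventions comes before any number: energies are given in electronic energy at B3LYP-D3(BJ)/def2-SVP in the gas phase, unless something else is named, and a barrier is counted from the reactant at its lowest located minimum.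

The change of basis set is taken up at the start: going from B3LYP-D3(BJ)/def2-SVP to B3LYP-D3(BJ)/6-31G(d)//B3LYP-D3(BJ)/def2-SVP, in electronic energy in the gas phase, lowers the barrier, counted from the reactant at its lowest located minimum, by 1.8 kcal/mol. Next comes the level with another name for both parts: going from B3LYP-D3(BJ)/def2-SVP to M06-2X/6-311+G(d,p)//B3LYP-D3(BJ)/def2-SVP, in electronic energy in the gas phase, raises the barrier, counted from the reactant at its lowest located minimum, by 6.4 kcal/mol.

Now the heights themselves, in the same order of levels: keeping the structures of the saddle point and of the minima on both sides as B3LYP-D3(BJ)/def2-SVP gave them, the barrier in electronic energy above the reactant at its lowest located minimum in the gas phase is 20.3 kcal/mol at B3LYP-D3(BJ)/def2-SVP, 18.5 kcal/mol at B3LYP-D3(BJ)/6-31G(d) and 26.7 kcal/mol at M06-2X/6-311+G(d,p).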